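`C[C:1]#[C:5]C.Fc1c(F)c(F)c([S:9][OH:4])c(F)c1F>>C/[CH:1]=[C:5](\C)[S@:9](c1c(F)c(F)c(F)c(F)c1F)=[O:4]`

`C[C:1]#[C:5]C.COc1cccc([S:9][OH:4])c1>>COc1cccc([S@:9](/[C:5](C)=[CH:1]/C)=[O:4])c1`

As drawn, from left to right, either reaction is a syn addition of a sulfenic acid to an alkyne over five centres, giving the vinyl sulfoxide.

The single change between the two structures is the aromatic ring on S9: the pentafluorophenyl member has a pentafluorophenyl ring there, and the 3-methoxyphenyl member has a 3-methoxyphenyl ring. The alkyne is the same in both reactions. It has C1 and C5 joined by the triple bond and one methyl group on each of these two atoms. The other molecule is a sulfenic acid, in which S9 is bonded to a ring carbon and to O4, and O4 carries H4. In the pentafluorophenyl member, each of the five remaining ring carbons bears a fluorine atom. In the 3-methoxyphenyl member, the ring has four hydrogen atoms and one methoxy group, which stands meta to S9.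

The bond changes are the same in both reactions: C1-H4 forms, C5-S9 forms, and O4-H4 breaks. The varied group therefore sits directly on S9, an atom that gains a bond, and none of its own ring bonds is among those that form or break. In each product, C1 and C5 are joined by a double bond, and S9-O4 has risen from a single to a double bond as drawn. C1 carries the former H4 and a methyl group, C5 carries a methyl group and S9, and S9 carries O4 and the unchanged aromatic ring of its member.

The zero of both barriers is the separated molecules; electronic energy and the level B3LYP-D3(BJ)/def2-SVP apply to every barrier here; two barriers that lie 1.0 kcal/mol or less apart count as too close to call; the energies in both media rest on the geometries optimised in the gas phase.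

In the gas phase the calculation gives 12.9 kcal/mol for the pentafluorophenyl member and 9.5 kcal/mol for the 3-methoxyphenyl member; between the two lies a gap of 3.4 kcal/mol, the 3-methoxyphenyl member being the lower.

In a conductor-like polarizable continuum model of toluene the barrier is 14.1 kcal/mol for the pentafluorophenyl member and 11.3 kcal/mol for the 3-methoxyphenyl member; between the two lies a gap of 2.8 kcal/mol, the 3-methoxyphenyl member being the lower.

From the gas phase to the conductor-like model of toluene the pentafluorophenyl member's barrier moves by +1.2 kcal/mol and the 3-methoxyphenyl member's by +1.8 kcal/mol: the gap (the 3-methoxyphenyl member's barrier less the pentafluorophenyl member's) goes from -3.4 kcal/mol to -2.8 kcal/mol and so moves by 0.6 kcal/mol.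

With 274 pairs of 197 reactions of this class counted, a single barrier moves by a median of 1.8 kcal/mol, the gap of a pair by a median of 0.2 kcal/mol, signs left aside; eight of ten gaps stay within 0.4 kcal/mol; the order that is called in the gas phase, in 119 pairs, stands in the conductor-like model of toluene in 111, is turned round in none and is too close to call in 8; this pair is one of those counted.

Should a further pair of this class come up, the estimate of the gap in the conductor-like model of toluene is the gap in the gas phase, to within 0.4 kcal/mol in eight cases of ten; against a gap's 0.2 kcal/mol, a barrier's own median move is 1.8 kcal/mol: twice as much or more; these numbers leave aside how near the continuum model comes to the truth.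

This pair's own move of the gap, 0.6 kcal/mol, lies beyond the 0.4 kcal/mol that covers eight cases of ten; the order of the two holds, with the 3-methoxyphenyl member the lower in the gas phase as in the conductor-like model of toluene.

How often such an estimate holds was counted on some computed cases of the class; for further cases it may hold less often.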